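In `CC(=O)[C:1]#[N+:7][O-:8].O=[N+]([O-])[CH:6]=[CH2:3]>>CC(=O)[C:1]1=[N:7][O:8][CH2:3][C@H:6]1[N+](=O)[O-]`, an acetyl group sits directly on C1 and a nitro group directly on C6. The step drawn here, read from left to right, is a 1,3-dipolar cycloaddition of a nitrile oxide to an alkene. The nitrile oxide is a chain of three atoms, C1, N7 and O8, with C1 triple-bonded to N7, a formal positive charge on N7 and a formal negative charge on O8. The alkene is nitroethene, whose double bond C6-C3 joins C6, which carries one hydrogen, to the methylene end C3. Two bonds form: C1-C6 links the carbon bearing the acetyl group to the carbon bearing the nitro group, and O8-C3 links the oxygen of the nitrile oxide to the methylene end. C1-N7 drops to a double bond, and C6-C3 drops to a single bond. The product is a five-membered ring of C1, N7, O8, C3 and C6, in which N7 and O8 carry no formal charge. C6 is a stereocentre, drawn as one enantiomer, with a hydrogen, the nitro group, C1 and C3 as its four substituents. Every barrier is taken from the separated molecules; barriers are told in electronic energy, at B3LYP-D3(BJ)/def2-SVP; nothing was optimised in a solvent model: the gas-phase geometries are kept, and the energy in such a model is computed on them as they are. In the gas phase this step's barrier is 5.9 kcal/mol; in a conductor-like polarizable continuum model of toluene it is 7.0 kcal/mol; the shift with the change of medium is +1.1 kcal/mol. Across the 1,540 steps counted in this class, a median shift of +0.9 kcal/mol is found, and a span of +0.5 kcal/mol to +1.5 kcal/mol for eight of ten; this step is one of the counted; it lies within that span. Should a further step of the class come up, add 0.9 kcal/mol to the value in the gas phase, and the result estimates that step's barrier in the conductor-like model of toluene, in most cases within 0.6 kcal/mol (so far does the span reach from its median); the margin takes up the spread of the shift: how near a continuum model comes to a real solvent is another matter; more than half of the median shift is margin here (0.6 kcal/mol of 0.9 kcal/mol): the direction carries to a further step, the size much less so. This step's barrier by the rule is 5.9 kcal/mol plus 0.9 kcal/mol, which is 6.8 kcal/mol; the calculation in the conductor-like model of toluene gives 7.0 kcal/mol; the gap, 0.2 kcal/mol, lies inside the margin; with nothing added the gap would be 1.1 kcal/mol.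

How often such an estimate holds was counted on some computed cases of the class; for further cases it may hold less often.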